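Let us put the reactant on the board, `O=C1C[O:4][C@H:8]2C[C@@H:2]12`, and read what sits around the reacting atoms. C8 and C2 are two corners of a three-membered carbon ring, and a methylene is the third corner. C8 carries the ring oxygen O4 and the hydrogen H8. C2 is bonded to the carbonyl carbon of the ketone. The cyclopropane is fused to a five-membered ring that holds O4 and the ketone.

Now the product, `O=C1C[O+:4]=[C-:8]C[CH2:2]1`. The former H8 sits on C2, and C8 keeps just two neighbours, O4 and the methylene, in a six-membered ring. So three things happen in this step. C2-H8 forms. C8-H8 breaks. C8-C2 breaks. The drawing puts a positive formal charge on O4 and a negative one on C8, and O4-C8 rises to a double bond. The reacting atoms H8, C8 and C2 make a ring of three atoms at the transition state.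

What would one expect from the drawings alone? The forecaster reasoned that C8 ends as a divalent carbon, and it reasoned that the step would have to pay close to the whole cost of making such a carbon from a molecule with all its bonds in place. Donation from the lone pairs of O4 and the carbonyl group next to C2 were expected to ease that cost. The forecaster judged that the product would still lie high above the reactant, so the barrier should lie somewhat above the reaction energy. From the same argument the forecaster concluded that the transition state would be late. On the sequence, the forecaster held that C8 would have to begin releasing H8 before C2 could take it up, so C8-H8 should change before C2-H8. The forecaster thought the ring opening and the hydrogen shift would be electronically coupled, so the path should run in one stage.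

Before we walk the path, two conventions: unless something else is named, an energy here is an electronic energy at B3LYP-D3(BJ)/def2-SVP in the gas phase, and a barrier is counted from the minimum at the reactant end of the path; and bond orders are Wiberg bond orders in the IAO basis.

We begin near the middle of the stretch and look at where H8 stands between its two carbons and at the gap between C8 and C2: at 49% of the stretch of the path in which the bonds change the electronic energy at B3LYP-D3(BJ)/def2-SVP in the gas phase is 61.9 kcal/mol above the minimum at the reactant end of the path, with C2-H8 at 1.44 Å (bond order 0.32), C8-H8 at 1.30 Å (0.59), C8-C2 at 1.91 Å (0.54).

Where is the top from here? The calculation says that the transition state comes at 55% of the stretch of the path in which the bonds change. The climb comes out as a barrier of 63.6 kcal/mol in electronic energy above the minimum at the reactant end of the path at B3LYP-D3(BJ)/def2-SVP in the gas phase. On the same geometries the calculation also gives a barrier of 63.3 kcal/mol in electronic energy above the minimum at the reactant end of the path at ωB97M-V/def2-TZVP//B3LYP-D3(BJ)/def2-SVP in the gas phase. On the height, the blind forecast of 58.0 kcal/mol for the barrier in electronic energy above the minimum at the reactant end of the path at B3LYP-D3(BJ)/def2-SVP in the gas phase came out 5.6 kcal/mol too low. On the position, the blind forecast that the transition state would be late does not hold: judged by how far the bond changes have come, the transition state is central.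

Next we go to the product end and ask what is left of the two old bonds at C8 and what H8 has with C2: at 97% of the stretch of the path in which the bonds change the electronic energy at B3LYP-D3(BJ)/def2-SVP in the gas phase is 47.3 kcal/mol above the minimum at the reactant end of the path, with C2-H8 at 1.11 Å (bond order 0.88), C8-H8 at 2.06 Å (0.04), C8-C2 at 2.16 Å (0.10).

Do the bonds change in some sequence? For the two bonds to H8, C8-H8 is half changed at 54% of the stretch of the path in which the bonds change, and C2-H8 is half changed at 55% of that stretch. On the sequence, the blind forecast that C8-H8 would change before C2-H8 along the path stays open: the calculation does not settle it. On the shape of the path, the forecast that the path would run in one stage holds: along the path the bonds change in one stage.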